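How high is the barrier of this step, and how long are the changing bonds at its transition state?

Let us begin with what the forecaster could see, and what it could not. The forecaster saw the structures, the bonds that change, the level and the medium, and it saw no number of the calculation. The structures are these: `O=[N+](c1c(nc(nc1C)N([C:3](=[O:8])[O:2][C:4]([CH3:7])(C)C)[C@@H]1[C@H](S(=O)(CC1)=O)C)-n1ccnc1C)[O-]>>Cc1nc(nc(-n2c(C)ncc2)c1[N+](=O)[O-])N([C:3](=[O:2])[OH:8])[C@H]1CCS([C@@H]1C)(=O)=O.[C:4](=[CH2:7])(C)C`. The reaction is a loss of isobutene from a tert-butyl carbamate.

Read the drawing with me. O2 joins C3 to the tertiary carbon C4, O8 is doubly bonded to C3, and H7 sits on the methyl carbon C7. The nitrogen on C3 carries a nitro-substituted pyrimidine ring and a five-membered sulfone ring. O8-H7 forms, and O2-C4 and C7-H7 break. In the products, O2 is doubly bonded to C3, the former H7 sits on O8, C3-O8 is a single bond, and C4 is doubly bonded to C7.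

The forecaster reasoned that O8 would act as an internal base and take H7 from C7 as O2-C4 broke. The forecaster thought the tertiary carbon would stabilise positive charge well, so it expected O2-C4 to stretch far ahead of the proton transfer. The forecaster pictured a tight ion pair at the saddle point, with the cation handing H7 back to O8. O2-C4 should be very elongated there, and O8-H7 should be long, with H7 roughly between C7 and O8.

For the barrier, the forecaster inferred a high value for simple tert-butyl carbamates from the high temperatures they need in the gas phase. The forecaster argued that the electron-poor ring would make the carbamate a better leaving group and O8 slightly less basic, and it expected a modest net lowering. The forecaster judged that entropy would change the free energy only slightly. The forecaster concluded that the barrier would lie somewhat below that of the simple cases.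

Now to the calculation. The geometries and energies come from a neural network potential, OrbMol v2. The potential aims to copy ωB97M-V/def2-TZVPD. A small network taught on like steps at the potential's target DFT level adjusted the electronic energies and left the geometries unchanged. Gas-phase free energy (298 K, 1 atm, low modes treated after Grimme) is meant, measured from the starting minimum.

The step as drawn carries an energy change of 8.5 kcal/mol between the path's two minima, where the products remain together as one complex. The calculation gives it a 32.6 kcal/mol barrier. The blind guess of 35.0 kcal/mol for the barrier came out 2.4 kcal/mol too high. One initial conformer underlies the barrier.

Next, the new bond to hydrogen. The computed structures show an O8-H7 distance of 0.98 Å at the product end and an O8-H7 distance of 1.46 Å in the transition state. The guess of 1.30 Å for O8-H7 was 0.16 Å too short.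

The bond that H7 gives up has C7-H7 measuring 1.09 Å in the path's first minimum and a C7-H7 distance of 1.23 Å at the saddle point.

A second measure helps here. Wiberg bond orders come from GFN2-xTB. The transition state has O8-H7 with a bond order of 0.25 at the transition state and C7-H7 with a bond order of 0.56. Around the carbonyl carbon and the alkene carbons, the same structure shows C3-O8 with a bond order of 1.37, C3-O2 with a bond order of 1.54 and C4-C7 with a bond order of 1.37.

There remains the bond to the tertiary carbon, which shows O2-C4 with a bond order of 0.11. Its two computed lengths are an O2-C4 distance of 1.48 Å at the start of the path and an O2-C4 distance of 2.34 Å in the transition state. The guess of 2.35 Å for O2-C4 lay 0.01 Å too long. Thermal terms stem from the potential without the correction.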